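`[CH2:3]=[N+:5]=[N-:4].COC(=O)C[C:8]#[CH:6]`

One group is all that separates these two reactions: a hydrogen on carbon C3 of `[CH2:3]=[N+:5]=[N-:4]` gives way to a trimethylsilyl group in `C[Si](C)(C)[CH:3]=[N+:5]=[N-:4]`. The other hydrogen on C3 stays in place. The partner is the same in both, `[CH:6]#[C:8]CC(=O)OC`, with a triple bond between C8 and C6 and a methylene carrying the ester group on C8. Drawn for the trimethylsilyl member, the step is `C[Si](C)(C)[CH:3]=[N+:5]=[N-:4].COC(=O)C[C:8]#[CH:6]>>COC(=O)C[C:8]1=[CH:6][N:4]=[N:5][C@@H:3]1[Si](C)(C)C`.

Read the atoms off that drawing. C3 bonds to C8, the end nitrogen N4 bonds to C6, and a ring of five atoms closes, made up of C3, N5, N4, C6 and C8. Two bonds form, C3-C8 and N4-C6, C3-N5 drops to a single bond, and C6-C8 drops from a triple to a double bond. The new group sits directly on C3, an atom that takes on one of the new bonds.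

What does a group in that position do to the barrier? How far has each new bond come at the transition state, and what happens to the charge on C3?

Start with the energies. Unless something else is named, an energy here is an electronic energy at ωB97M-V/def2-TZVP on geometries from B3LYP-D3(BJ)/def2-SVP in the gas phase and a barrier is counted from the separated molecules. In the calculation, going from the hydrogen member to the trimethylsilyl member raises the barrier in electronic energy above the separated molecules at ωB97M-V/def2-TZVP//B3LYP-D3(BJ)/def2-SVP in the gas phase by 1.1 kcal/mol, from 16.2 kcal/mol to 17.3 kcal/mol.

Now the two transition states, each with the reacting atoms in a ring of five atoms. Bond orders are Wiberg bond orders in the IAO basis and charges are IAO charges, at B3LYP-D3(BJ)/def2-SVP. As for the position on the path, the transition state is early in both members.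

Take C3-C8, the bond on the carbon that carries the new group, and then N4-C6 at the other end of the ring. The two members are about the same in the share of its change in bond order that C3-C8 has made, the share of its change in bond order that N4-C6 has made, the charge on N4, the charge on C8 and the charge on C6, all at the transition state.

The charge on C3 still needs a look, at the very atom that carries the group. Here the charge on C3 at the transition state of the trimethylsilyl member, -0.42 e, is more negative than that at the transition state of the hydrogen member, -0.30 e.

Where does the step end? The products are `COC(=O)CC1=CN=NC1` and `COC(=O)CC1=CN=N[C@@H]1[Si](C)(C)C`, and for these the reaction energy in electronic energy between the separate, relaxed molecules of the two sides at ωB97M-V/def2-TZVP//B3LYP-D3(BJ)/def2-SVP in the gas phase for the hydrogen member, -58.3 kcal/mol, and that for the trimethylsilyl member, -59.2 kcal/mol, are about the same.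

A final look at the two barriers: the barrier in electronic energy above the separated molecules at B3LYP-D3(BJ)/def2-SVP in the gas phase for the hydrogen member, 12.1 kcal/mol, and that for the trimethylsilyl member, 11.8 kcal/mol, are about the same.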